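In `[O:10]=[CH:8]O`, the carbon C8 carries a hydroxyl group and a double bond to O10. The other molecule, `[OH:9][N:3]1[CH2:1][NH:7]1`, is a three-membered ring of one carbon and two nitrogens. Its hydroxyl group stands on N3, whose ring neighbours are N7, with its hydrogen, and the methylene carbon C1.

What has to change on the way to `[O:9]=[N:3][NH:7][CH2:1][CH:8](O)[OH:10]`? C8-C1 forms, O10-H9 forms, C1-N3 breaks and O9-H9 breaks. C8-O10 drops to a single bond and N3-O9 rises to a double bond.

Where was the saddle point of this step located? It was optimised at B3LYP-D3(BJ)/def2-SVP, as were the minima on both sides. Six of the seven named atoms form a ring at this saddle point, and a bond that changes only in its computed order lies outside that ring.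

How high is the barrier, and how far does the number differ from level to level? Unless something else is named, an energy here is an electronic energy at B3LYP-D3(BJ)/def2-SVP in the gas phase, and a barrier is counted from the separated molecules. On that footing, the step has a barrier in electronic energy above the separated molecules at B3LYP-D3(BJ)/def2-SVP in the gas phase that comes to 40.9 kcal/mol.

What does the same saddle point give once the dispersion term is taken away? A single point on the optimised structures yields a barrier in electronic energy above the separated molecules at B3LYP/def2-SVP//B3LYP-D3(BJ)/def2-SVP in the gas phase that comes to 45.4 kcal/mol. At B3LYP-D3(BJ)/def2-SVP, in electronic energy, the D3(BJ) dispersion term lowers the barrier, counted from the separated molecules, by 4.5 kcal/mol.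

And with another functional and another basis set? A further single point on those structures brings a barrier in electronic energy above the separated molecules at ωB97M-V/def2-TZVP//B3LYP-D3(BJ)/def2-SVP in the gas phase that comes to 50.9 kcal/mol. Going from B3LYP-D3(BJ)/def2-SVP to ωB97M-V/def2-TZVP//B3LYP-D3(BJ)/def2-SVP, in electronic energy in the gas phase, raises the barrier, counted from the separated molecules, by 10.0 kcal/mol.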